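`[BH3-:8][NH3+:1].c1cc(C[CH:4]=[O:9])co1`

B8 and N1 each carry three hydrogens, and C4 of the other molecule carries a double bond to O9, one hydrogen and a methylene group: `[BH3-:8][NH3+:1].c1cc(C[CH:4]=[O:9])co1>>[BH2:8][NH2:1].c1cc(C[CH2:4][OH:9])co1`.

As drawn, from left to right, this step is a transfer of two hydrogens from an amine borane to a carbonyl group.

What is each molecule? The amine borane `[BH3-:8][NH3+:1]` has B8 bonded to N1, with a formal minus charge on B8 and a formal plus charge on N1. The aldehyde `[O:9]=[CH:4]Cc1ccoc1` has a methylene group that joins C4 to a furan ring, at a ring carbon one atom removed from the ring oxygen.

Which bonds change? H8 is one of the hydrogens on B8, and H1 is one of those on N1. B8-H8 breaks and H8-C4 forms, so H8 passes from boron to carbon. H1-N1 breaks and H1-O9 forms, so H1 passes from nitrogen to oxygen. C4-O9 drops to a single bond.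

What stands on the product side? The alcohol `[OH:9][CH2:4]Cc1ccoc1` has two hydrogens on C4 and the former H1 on O9. In `[BH2:8][NH2:1]`, B8 and N1 each carry two hydrogens and no formal charge.

Barriers are told in electronic energy, at B3LYP-D3(BJ)/def2-SVP; nothing was optimised in a solvent model: the gas-phase geometries are kept, and the energy in such a model is computed on them as they are; every barrier is taken from the separated molecules. The barrier of this step is 6.8 kcal/mol in a conductor-like polarizable continuum model of acetonitrile, 7.9 kcal/mol in the SMD (solvation model based on density) continuum model of acetonitrile: the change of model shifts the barrier by +1.1 kcal/mol. Looking at all 292 counted steps of this class, the median shift of the barrier is +1.4 kcal/mol; eight of ten lie between +1.1 kcal/mol and +1.6 kcal/mol; this step is one of the counted; it lies at the lower edge of that span. As for a further step of this class, to get the barrier in the SMD model of acetonitrile, add 1.4 kcal/mol to the one in the conductor-like model of acetonitrile; the margin that goes with the estimate is 0.3 kcal/mol (so far does the span reach from its median); the margin tells how well the one model's barrier can stand in for the other's, nothing on either model's accuracy. This step's barrier by the rule is 6.8 kcal/mol plus 1.4 kcal/mol, which is 8.2 kcal/mol, and the calculation in the SMD model of acetonitrile has 7.9 kcal/mol; the gap, 0.3 kcal/mol, lies inside the margin; had nothing been added, 1.1 kcal/mol would lie between the two.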